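`C/[N:6]=[N+:5](\C)[N-:8]C(=O)C(F)(F)F.COC(=O)O[CH:7]=[CH2:4]>>COC(=O)O[C@@H:7]1[N:6](C)[N:5](C)[N:8](C(=O)C(F)(F)F)[CH2:4]1`

`C/[N:6]=[N+:5](\C)[N-:8]C(=O)C(F)(F)F.C[CH:7]=[CH2:4]>>C[N:6]1[N:5](C)[N:8](C(=O)C(F)(F)F)[CH2:4][C@H:7]1C`

The two reactions drawn here belong to one class: read from left to right, each is a 1,3-dipolar cycloaddition of an azimine to an alkene.

Single change between the two: the group on C7 is methoxycarbonyloxy in the methoxycarbonyloxy member and methyl in the methyl member. It sits directly on C7, an atom that gains a bond, so the change is right at a reacting atom. The azimine is the same molecule in both. Its chain runs N6, N5, N8: N6 carries a methyl and is double-bonded to N5, N5 carries a methyl and the formal positive charge, and N8 carries the formal negative charge and a trifluoroacetyl group. The alkene partner is methyl vinyl carbonate in the methoxycarbonyloxy member and propene in the methyl member. In both, C4 is the terminal methylene and C7 is the alkene carbon with one hydrogen. In the carbonate, an oxygen joins C7 to the carbonyl carbon, and the methyl sits at the far end of the group. In propene, the methyl carbon is bonded straight to C7.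

Two bonds form in both reactions: N6-C7 and N8-C4. N6-N5 drops to a single bond, and C7-C4 drops to a single bond. Each product is a saturated five-membered ring of three nitrogens and two carbons. Going round it: N6, N5, N8, C4, C7. The methyls stay on N6 and N5, the trifluoroacetyl group on N8, and the varied group on C7, now a stereocentre.

The energies at both levels rest on the geometries optimised at B3LYP-D3(BJ)/def2-SVP; the barriers are given in electronic energy, in the gas phase; the zero of both barriers is the separated molecules; two barriers that lie 1.0 kcal/mol or less apart count as too close to call. Each member's transition state is the endo one; the exo paths are not compared here.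

For the methoxycarbonyloxy member the barrier at B3LYP-D3(BJ)/def2-SVP is 5.9 kcal/mol, for the methyl member it is 6.2 kcal/mol, a gap of 0.3 kcal/mol: too close to call.

The barriers at ωB97M-V/def2-TZVP are 16.9 kcal/mol for the methoxycarbonyloxy member and 15.0 kcal/mol for the methyl member; the gap is 1.9 kcal/mol, and the lower barrier is the methyl member's.

The change from B3LYP-D3(BJ)/def2-SVP to ωB97M-V/def2-TZVP moves the methoxycarbonyloxy member's barrier by +11.0 kcal/mol and the methyl member's by +8.8 kcal/mol; the gap between the two, counted as the methyl member's barrier less the methoxycarbonyloxy member's, changes from +0.3 kcal/mol to -1.9 kcal/mol, by 2.2 kcal/mol.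

Among 133 counted pairs that 124 reactions of the class form, barriers move by 7.7 kcal/mol in the median, gaps by 0.7 kcal/mol, each taken without its sign; in eight of ten pairs the gap moves by 1.4 kcal/mol at most; of the 78 pairs whose gap is called at B3LYP-D3(BJ)/def2-SVP, the order at ωB97M-V/def2-TZVP is the same in 57, the reverse in none and too close to call in 21; the class's count takes in this pair too.

Where a further pair of the class comes in, carry the gap over from B3LYP-D3(BJ)/def2-SVP to ωB97M-V/def2-TZVP unchanged and allow 1.4 kcal/mol, which covers eight cases of ten; against a gap's 0.7 kcal/mol, a barrier's own median move is 7.7 kcal/mol: twice as much or more; these numbers are on the change of level alone, not on how true either level is.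

For this pair the gap's move is 2.2 kcal/mol: beyond the 1.4 kcal/mol that covers eight cases of ten; at B3LYP-D3(BJ)/def2-SVP the two are too close to call; at ωB97M-V/def2-TZVP the methyl member has the lower barrier.

How often such an estimate holds was counted on some computed cases of the class; for further cases it may hold less often.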